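Two bonds have to change in the reaction `O=[N+]([O-])c1ccc([S-:7])cc1.CC[S@+:1](C)[CH3:4]>>O=[N+]([O-])c1ccc([S:7][CH3:4])cc1.CC[S:1]C`: S7-C4 forms and C4-S1 breaks. The sulfur S7 is attached to a benzene ring with a nitro group at the position para to it, and it carries the formal negative charge of the anion `O=[N+]([O-])c1ccc([S-:7])cc1`. The sulfur S1 of the cation `CC[S+:1](C)[CH3:4]` carries the formal positive charge and holds three carbon substituents: an ethyl group and two methyl groups. C4 is the carbon of one of these methyl groups. On the left C4 is bonded to S1, and on the right it is bonded to S7, so C4 is the carbon that changes partner. It keeps its three hydrogens on both sides. The nitro group, with its formal charges on nitrogen and oxygen, appears unchanged on both sides, as do the ring and its bond to S7. The ethyl group and the other methyl group stay on S1. In the products `CSc1ccc([N+](=O)[O-])cc1` and `CCSC`, each of the two sulfur atoms is formally neutral and holds two carbon substituents.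

The step drawn here, read from left to right, is a bimolecular nucleophilic substitution at an onium salt by an anion. The path runs in one stage.

For the energies that come next, unless something else is named, barriers are counted from the complex of the two partners and given in electronic energy, in a conductor-like polarizable continuum model of acetonitrile, at B3LYP-D3(BJ)/ma-def2-SVP (with p functions on hydrogen); the geometries were optimised in that medium too. For the bonds at C4, bond orders are Wiberg bond orders in the IAO basis. The atom to look at along the path is C4, with S7-C4 and C4-S1 as its two changing bonds. At 24% of the stretch of the path in which the bonds change, the electronic energy at B3LYP-D3(BJ)/ma-def2-SVP (with p functions on hydrogen) in a conductor-like polarizable continuum model of acetonitrile is 20.1 kcal/mol above the complex of the two partners, with S7-C4 at 2.69 Å (bond order 0.18), C4-S1 at 2.09 Å (0.76).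

Where does the transition state lie? The transition state is reached at 45% of the stretch of the path in which the bonds change. How high does it stand? The climb to it comes out as a barrier of 24.4 kcal/mol at B3LYP-D3(BJ)/ma-def2-SVP (with p functions on hydrogen) in a conductor-like polarizable continuum model of acetonitrile, in electronic energy, above the complex of the two partners, with a barrier of 28.2 kcal/mol at ωB97M-V/def2-TZVP//B3LYP-D3(BJ)/ma-def2-SVP (with p functions on hydrogen) in a conductor-like polarizable continuum model of acetonitrile, in electronic energy, above the complex of the two partners beside it. Is this transition state early, central or late? At the transition state the two forming and breaking bonds stand, on average, at 46% of their change in bond order; under 40% counts as early and over 60% as late, so it is central; the per cent of the stretch measures something else, the place on the way.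

C4 stays the atom to look at, with S7-C4 and C4-S1 once more. At 96% of the stretch of the path in which the bonds change, the electronic energy at B3LYP-D3(BJ)/ma-def2-SVP (with p functions on hydrogen) in a conductor-like polarizable continuum model of acetonitrile is 3.1 kcal/mol above the complex of the two partners, with S7-C4 at 1.96 Å (bond order 0.94), C4-S1 at 2.82 Å (0.05). The point at 96% of that stretch is not the path's end: its energy stands 11.4 kcal/mol above the minimum at the product end of the path. The step has a -8.3 kcal/mol reaction energy at B3LYP-D3(BJ)/ma-def2-SVP (with p functions on hydrogen) in a conductor-like polarizable continuum model of acetonitrile, in electronic energy, between the minima at the two ends of the path.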